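Reading the structures first: `C[C:6]#[N+:4][S-:8].C[C:5]1=[CH:3]CCCC1=O>>C[C:6]1=[N:4][S:8][C@@H:3]2CCCC(=O)[C@:5]12C`. C6 carries a methyl group and is bonded to N4, which holds the formal positive charge. S8 ends the chain with the formal negative charge. In the ring partner, C5 carries a methyl group and sits next to the ketone carbonyl, while C3 carries one hydrogen and a ring methylene. C6-C5 forms and S8-C3 forms, C5-C3 drops to a single bond, and C6-N4 is drawn triple on the left and double on the right. The product has a new five-membered ring fused to the six-membered one. As drawn, from left to right, this step is a 1,3-dipolar cycloaddition of a nitrile sulfide to an alkene.

The forecaster reasoned that sulfur should be the soft, nucleophilic end of the dipole and C6 the electrophilic end. It expected C3 to be the electron-poor alkene carbon and C5 the comparatively electron-rich one. The forecaster argued that the pairing of sulfur with C3 and C6 with C5 should keep the barrier in check. It expected the methyl group on C5 to make the approach harder. The forecaster reasoned that the large sulfur end would need extra distortion. It judged that the high energy of the dipole and the conjugation of the ketone would pull the other way.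

For the overall energy, the forecaster reasoned that trading two pi bonds for two sigma bonds would pay strongly. It expected the high energy of the dipole to add to that gain. It thought that the weak nitrogen-sulfur single bond and the lost conjugation of the ketone would offset part of it. The forecaster expected a clearly exothermic step short of an extreme one.

Now the saddle point. The level is ωB97M-V/def2-TZVP//B3LYP-D3(BJ)/def2-SVP in the gas phase and the energies are given in electronic energy, unless something else is named; a barrier is counted from the separated molecules. The calculation finds a barrier of 5.3 kcal/mol in electronic energy above the separated molecules at ωB97M-V/def2-TZVP//B3LYP-D3(BJ)/def2-SVP in the gas phase. On the height of this saddle point, the blind forecast of 15.0 kcal/mol for the barrier in electronic energy above the separated molecules at ωB97M-V/def2-TZVP//B3LYP-D3(BJ)/def2-SVP in the gas phase lies 9.7 kcal/mol over the calculated value.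

Now the corrections, one at a time. Going from electronic energy to electronic energy with zero-point energy at B3LYP-D3(BJ)/def2-SVP in the gas phase raises the barrier, counted from the separated molecules, by 1.1 kcal/mol. With it the saddle point sits at a barrier of 6.4 kcal/mol in electronic energy with zero-point energy above the separated molecules at ωB97M-V/def2-TZVP//B3LYP-D3(BJ)/def2-SVP in the gas phase. Going from electronic energy to enthalpy at B3LYP-D3(BJ)/def2-SVP in the gas phase moves the barrier, counted from the separated molecules, by 0.5 kcal/mol, which counts as about the same. The saddle point now stands at a barrier of 5.8 kcal/mol in enthalpy above the separated molecules at ωB97M-V/def2-TZVP//B3LYP-D3(BJ)/def2-SVP in the gas phase.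

Going from electronic energy to free energy (harmonic, 1 atm) at B3LYP-D3(BJ)/def2-SVP in the gas phase raises the barrier, counted from the separated molecules, by 13.3 kcal/mol. That makes a barrier of 18.6 kcal/mol in free energy (harmonic, 1 atm) above the separated molecules at ωB97M-V/def2-TZVP//B3LYP-D3(BJ)/def2-SVP in the gas phase.

The treatment of low modes after Grimme gives each vibration an entropy between that of a harmonic oscillator and that of a free rotor, closer to the rotor the softer the vibration, while zero-point energy and enthalpy stay harmonic. With this treatment the saddle point has a barrier of 19.1 kcal/mol in free energy (low modes after Grimme, 1 atm) above the separated molecules at ωB97M-V/def2-TZVP//B3LYP-D3(BJ)/def2-SVP in the gas phase.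

The standard state comes last. The harmonic treatment then has a barrier of 16.7 kcal/mol in free energy (harmonic, 1 M) above the separated molecules at ωB97M-V/def2-TZVP//B3LYP-D3(BJ)/def2-SVP in the gas phase. The treatment after Grimme has a barrier of 17.2 kcal/mol in free energy (low modes after Grimme, 1 M) above the separated molecules at ωB97M-V/def2-TZVP//B3LYP-D3(BJ)/def2-SVP in the gas phase.

Now where the step leads. The path closes with a reaction energy in electronic energy between the minima at the two ends of the path at ωB97M-V/def2-TZVP//B3LYP-D3(BJ)/def2-SVP in the gas phase that comes to -34.9 kcal/mol. Next comes a reaction energy in electronic energy between the minima at the two ends of the path at B3LYP-D3(BJ)/def2-SVP in the gas phase that comes to -24.6 kcal/mol. The reaction also has a reaction energy in electronic energy between the separate, relaxed molecules of the two sides at ωB97M-V/def2-TZVP//B3LYP-D3(BJ)/def2-SVP in the gas phase that comes to -45.2 kcal/mol. The blind forecast of -42.0 kcal/mol for the reaction energy in electronic energy between the separate, relaxed molecules of the two sides at ωB97M-V/def2-TZVP//B3LYP-D3(BJ)/def2-SVP in the gas phase lies 3.2 kcal/mol over the calculated value.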